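In `C[C:4](C)=[S+:1][O-:8].CC(=O)[C:7]#[CH:5]>>CC(=O)[C:7]1=[CH:5][O:8][S:1][C:4]1(C)C`, the bonds to be made are C4-C7 and O8-C5, while C4-S1 drops to a single bond and the triple bond C7-C5 drops to a double bond. As drawn, from left to right, this step is a 1,3-dipolar cycloaddition of a sulfine (a thiocarbonyl oxide) to an alkyne. The sulfine `C[C:4](C)=[S+:1][O-:8]` is a neutral molecule with separated formal charges: C4 carries two methyl groups and is doubly bonded to S1, which bears a positive formal charge and a single bond to O8, the atom with the negative formal charge. The alkyne `[CH:5]#[C:7]C(C)=O` is a methyl ketone whose carbonyl carbon is attached to C7, and its other alkyne carbon, C5, is terminal and carries one hydrogen. The product `CC(=O)[C:7]1=[CH:5][O:8][S:1][C:4]1(C)C` is a ring of five atoms, in the sequence C4, S1, O8, C5, C7, and it bears no formal charges. In this ring S1 is a sulfur with two single bonds, O8 is an oxygen between S1 and C5, and C4 is a saturated carbon bonded to S1, C7 and two methyl groups. The ring double bond joins C7, which holds the acetyl group, to C5, which holds the hydrogen. Only the level of the energy changes: the geometries are those of B3LYP-D3(BJ)/def2-SVP; all energies are electronic energies in the gas phase; by reaction energy is meant the difference between the separate, relaxed molecules of the two sides. This step's reaction energy reads -68.0 kcal/mol at B3LYP-D3(BJ)/def2-SVP and -54.9 kcal/mol at ωB97M-V/def2-TZVP; that is a shift of +13.1 kcal/mol. Within the class, over 679 counted steps, the median shift is +11.6 kcal/mol and eight of ten fall between +9.0 kcal/mol and +13.7 kcal/mol; among those counted, this step lies inside that span. For a further step of this class, the estimate of the reaction energy at ωB97M-V/def2-TZVP is the value at B3LYP-D3(BJ)/def2-SVP plus 11.6 kcal/mol, usually to within 2.6 kcal/mol (how far the span above reaches from its median); such a margin covers the move from one level to the other and says nothing of the error left at the second. On this step: -68.0 kcal/mol plus 11.6 kcal/mol gives -56.4 kcal/mol, where ωB97M-V/def2-TZVP gives -54.9 kcal/mol, 1.5 kcal/mol away, inside the margin.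

How often such an estimate holds was counted on some computed cases of the class; for further cases it may hold less often.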